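Every nitrogen in the azimine `C/[N:8]=[N+:6](\C)[N-:2]C` carries a methyl group: N8 at one end, double-bonded to N6; N6 in the middle with the formal plus charge; N2 at the other end with the formal minus charge. The second molecule, `C1C[CH:1]=[CH:5]O1`, is a five-membered ring with its double bond between C1 and C5. C5 has the ring oxygen right on it, while C1 is bonded to a ring methylene group. The product as drawn is `C[N:8]1[N:6](C)[N:2](C)[C@H:5]2OCC[C@@H:1]12`, with a new ring fused to the old one at C1 and C5.

The step drawn here, read from left to right, is a 1,3-dipolar cycloaddition of an azimine to an alkene.

Two bonds form, N8-C1 and N2-C5, and the ring they close holds N8, N6, N2, C5 and C1. In the drawing, N8-N6 drops to a single bond and C1-C5 drops to a single bond. Each nitrogen keeps its methyl group, and in the product the formal charges are gone. A chemist planning this step wants to know where the top of the climb sits, how high it is, and whether the two new bonds come as a pair. The calculated transition state is exo: the five reacting atoms form a ring, and the rest of the alkene's ring, the ring that holds C1 and C5, points away from N6, the middle atom of the dipole.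

Two conventions apply from here on. Here the level is B3LYP-D3(BJ)/def2-SVP in the gas phase, energies are told in electronic energy and a barrier is measured from the complex of the two partners, save where something else is named. By bond order is meant the Wiberg bond order in the IAO basis.

The distances to watch on the way up are N8 to C1 and N2 to C5. At 46% of the stretch of the path in which the bonds change, the electronic energy at B3LYP-D3(BJ)/def2-SVP in the gas phase is 14.7 kcal/mol above the complex of the two partners, with N8-C1 at 2.18 Å (bond order 0.34), N2-C5 at 2.15 Å (0.33).

Where on the way does the transition state lie? Judged by how far the bond changes have come at the transition state, 34% on average (under 40% early, over 60% late), the transition state is early; the per cent of the stretch says where it lies on the way, which is another measure.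

How high does it stand? The calculation arrives at a 14.7 kcal/mol barrier in electronic energy above the complex of the two partners at B3LYP-D3(BJ)/def2-SVP in the gas phase. Beside it stands an 18.0 kcal/mol barrier in electronic energy above the complex of the two partners at ωB97M-V/def2-TZVP//B3LYP-D3(BJ)/def2-SVP in the gas phase.

Which of the two new bonds has come further at that saddle point? At the transition state, N8-C1 and N2-C5 are about equally far along.

And along the whole stretch, do N8-C1 and N2-C5 change side by side or one after the other? Along the path N8-C1 and N2-C5 change together. In numbers, N8-C1 reaches half of its change at 56% of the stretch of the path in which the bonds change, and N2-C5 reaches half of its change at 57% of that stretch. Along the path the bonds change in one stage.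

C1 and C5 are the carbons to check again, each with its new nitrogen neighbour. At 99% of the stretch of the path in which the bonds change, the electronic energy at B3LYP-D3(BJ)/def2-SVP in the gas phase is 23.7 kcal/mol below the complex of the two partners, with N8-C1 at 1.57 Å (bond order 0.93), N2-C5 at 1.55 Å (0.92).

The point at 99% of that stretch is not the path's end: its energy stands 9.2 kcal/mol above the minimum at the product end of the path. The calculation returns a reaction energy of -32.9 kcal/mol in electronic energy between the minima at the two ends of the path at B3LYP-D3(BJ)/def2-SVP in the gas phase.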